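Here is the step, `Fc1ccccc1[C:6]#[N+:4][S-:2].CC[C:9]#[CH:1]>>CC[c:9]1[s:2][n:4][c:6](-c2ccccc2F)[cH:1]1`: which bonds have to be made, and which have to be broken? Two bonds form, C6-C1 and S2-C9, and neither exists anywhere in the drawn reactants. Nothing breaks outright: every atom that starts out joined to a neighbour stays joined to it. What changes is bond order. C6-N4 and C1-C9 are each drawn as triple bonds at the start, and each stands as a ring bond in the product.

Now take the two partners one at a time. The one with the fluorine is a nitrile sulfide: a chain of three atoms, C6, N4 and S2, with a formal plus on N4 and a formal minus on S2. C6 carries a benzene ring, and the fluorine stands on the ring carbon next to the point of attachment. The other partner is a terminal alkyne: C1 bears its one hydrogen and C9 bears the ethyl group.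

How do the ends meet? Each end of the three-atom chain takes one end of the triple bond: C6 joins C1, and S2 joins C9. What about N4? It takes on no new partner and stays between C6 and S2. The product is a five-membered ring with one sulfur, one nitrogen and three carbons, an isothiazole. In it the ethyl group stands on C9, beside S2, and the fluorophenyl ring stands on C6, beside N4, with C1 and its hydrogen between C6 and C9. And the formal charges? The product as drawn carries none. C6-C1 and S2-C9 form in the same step, and the drawn end of this step is the ring itself.

Each number in a solvent rests on single points at the gas-phase geometries, in electronic energy at B3LYP-D3(BJ)/def2-SVP, and is set against the gas phase; the barrier is counted from the complex of the two partners; up to 0.5 kcal/mol counts as about the same. This step has a barrier of 14.3 kcal/mol in the gas phase in the calculation. Keep the two new bonds in view: C6-C1 and S2-C9 are the ones being made at this saddle point. In acetonitrile the conductor-like model raises the barrier by 0.5 kcal/mol and SMD raises it by 0.5 kcal/mol: both count as about the same as in the gas phase. In toluene the conductor-like model raises the barrier by 0.3 kcal/mol and SMD raises it by 0.5 kcal/mol: both count as about the same as in the gas phase. Acetonitrile and toluene leave the barrier about where the other does, 0.2 kcal/mol apart, both in the conductor-like model. The charges are IAO charges. The labelled atoms are C6, N4 and S2 of the nitrile sulfide and C1 and C9 of the alkyne: C6-C1 and S2-C9 form between them, while C6-N4 and C1-C9 go from triple bonds as drawn to ring bonds. The labelled atoms bear about as much charge, whatever its sign, at the transition state as at the reactant end of the path. Take 100 steps computed alike whose labelled atoms bear about as much charge, signs aside, at the transition state: acetonitrile in the conductor-like model lowers the barrier in 48 of them, leaves it about the same in 35 and raises it in 17; this step is among the 35 with about the same barrier; in SMD acetonitrile leaves this step's barrier about the same.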